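What does this sulfonium ylide do, and how high is its barrier?

Good question, and the drawing takes us a long way, so let us read it slowly: `COC[C:8](=[CH2:3])[CH2:1][S@@+:6](C)[CH-:9]C(=O)OC>>COC[C:8]([CH2:3][C@@H:9](C(=O)OC)[S:6]C)=[CH2:1]`. C9 carries a formal negative charge and the ester group. S6 carries a formal positive charge and a methyl group, and it holds the allyl fragment through C1. C8 bears the methoxymethyl group, and C3 is the methylene end of the double bond. Comparing the two sides, C3-C9 forms and C1-S6 breaks, while C3-C8 drops to a single bond and C8-C1 rises to a double bond.

The step drawn here, read from left to right, is a [2,3]-sigmatropic rearrangement of an allylic sulfonium or ammonium ylide.

Before any calculation, one would expect an easy step, since the charges of the ylide would cancel in the neutral sulfide. The forecaster reasoned that the ester group on C9 would raise the barrier somewhat, since the carbanion would give up some delocalization. The forecaster assumed carbon-sulfur bonds to be long and soft, so C1-S6 should be well stretched at the transition state. It reasoned that C3-C9 should still be fairly long there. Stretched that far, C1-S6 would have lost much of its bonding, while C3-C9 would amount to only a small part of a bond. The forecaster concluded that cleavage of C1-S6 should run ahead of formation of C3-C9.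

Now let us test each of those ideas in turn, beginning with geometry. For scale, the path starts with C1-S6 measuring 1.99 Å at the reactant end of the path and ends with C3-C9 measuring 1.54 Å at the product end of the path. The saddle point between them has a single imaginary frequency of 206i cm-1, and the optimised structure there has 2.66 Å for C3-C9 and 2.26 Å for C1-S6 at the transition state. On the forming bond, the forecast of 2.30 Å for C3-C9 turned out 0.36 Å too short. The forecast of 2.45 Å for C1-S6 turned out 0.19 Å too long.

Lengths are one measure, and bonding is another: the bond orders are of Wiberg's kind, in the IAO basis and the charges are IAO charges, at B3LYP-D3(BJ)/def2-SVP. How far has each bond come? C3-C9 has covered 14% of the way to its product bond order at the transition state, and C1-S6 has covered 34% of the way to its product bond order. On their relative progress, the blind forecast that C1-S6 would be further along than C3-C9 at the transition state holds: at the transition state, C1-S6 is further along than C3-C9. Within the allyl fragment, the saddle point shows a bond order of 1.27 for C8-C1 at the transition state and a bond order of 1.65 for C3-C8. Where on the path does this structure lie? The two forming and breaking bonds have made 24% of their change in bond order on average, and this is an early transition state.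

That leaves the energy, which was the second half of your question. What follows is electronic energy at ωB97M-V/def2-TZVP on geometries from B3LYP-D3(BJ)/def2-SVP in the gas phase, with each barrier counted from the minimum at the reactant end of the path, wherever nothing else is named. The climb comes out as a barrier of 7.3 kcal/mol in electronic energy above the minimum at the reactant end of the path at ωB97M-V/def2-TZVP//B3LYP-D3(BJ)/def2-SVP in the gas phase. The blind forecast of 16.0 kcal/mol for the barrier in electronic energy above the minimum at the reactant end of the path at ωB97M-V/def2-TZVP//B3LYP-D3(BJ)/def2-SVP in the gas phase turned out 8.7 kcal/mol too high. And where does the step end? The neutral sulfide closes the path with a reaction energy that comes to -40.6 kcal/mol in electronic energy between the minima at the two ends of the path at ωB97M-V/def2-TZVP//B3LYP-D3(BJ)/def2-SVP in the gas phase.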